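`C[N:4]=[CH2:7].C=[CH:6][NH:1]N`

The ring in which the bonds change has four atoms at the saddle point, C7, N4, C6 and N1, and it belongs to the reaction `C[N:4]=[CH2:7].C=[CH:6][NH:1]N>>C=[CH:6][N:4](C)[CH2:7][NH:1]N`. The steps classed with this one are steps that start from two molecules, taken from a public data set and computed anew; they share one pattern of bonds with it: two carbon-nitrogen bonds form, a carbon-nitrogen bond breaks and a carbon-nitrogen double bond becomes a single bond. Membership goes by the changing bonds and by which of them share an atom, not by what else the molecules bear; the largest member has 10 non-hydrogen atoms. One partner, `C[N:4]=[CH2:7]`, is an imine: the methylene carbon C7 stands in a double bond to N4, and N4 bears a methyl group. The other partner, `C=[CH:6][NH:1]N`, is a vinyl hydrazine: C6 is the vinyl carbon bonded to N1, with one hydrogen and a double bond to a terminal methylene carbon, and N1 carries one hydrogen and an unlabelled amino nitrogen. Both molecules are neutral open chains as drawn. The two new bonds are C7-N1 and N4-C6. The bond N1-C6 breaks, and C7-N4 drops to a single bond. In the product, `C=[CH:6][N:4](C)[CH2:7][NH:1]N`, N4 is a tertiary amine nitrogen with single bonds to C6, to C7 and to the methyl carbon. C7 is a methylene carbon between N4 and N1, and N1 bears C7 where the reactant had C6. The two barriers told here count from the separated molecules; in this class two molecules meet at the saddle point; all at B3LYP-D3(BJ)/def2-SVP in the gas phase, the geometries and harmonic frequencies too. Zero-point energy is what a molecule's vibrations keep at absolute zero; a barrier takes in its change from starting point to saddle point. With zero-point energy the barrier of this step reads 52.6 kcal/mol, in electronic energy 51.0 kcal/mol: they differ by the correction, +1.6 kcal/mol. In the 102 steps counted for this class the median correction is +1.2 kcal/mol, four in five from +0.1 kcal/mol to +1.9 kcal/mol; this step's correction lies inside that range. With 1.2 kcal/mol added, the electronic barrier met the barrier with zero-point energy within 1.1 kcal/mol in at least four of five counted steps; the same serves for a further step of the class. This step's own sum, 52.2 kcal/mol, misses the computed 52.6 kcal/mol by 0.4 kcal/mol: inside the margin.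

How often such an estimate holds was counted on some computed cases of the class; for further cases it may hold less often.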